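`C[C@H:1]1[C:7](Br)=[CH:8][CH2:2][S:9]1(=O)=O`

Look at one position today: C7, the ring carbon that carries the group we vary. Four groups are tried there: bromo, fluoro, trifluoromethyl and chloro. You have the four starting molecules in front of you: `C[C@H]1C(Br)=CCS1(=O)=O`, `C[C@@H]1C(F)=CCS1(=O)=O`, `C[C@@H]1C(C(F)(F)F)=CCS1(=O)=O` and `C[C@@H]1C(Cl)=CCS1(=O)=O`. Each is a ring of five atoms, four carbons and one sulfur, and the sulfur carries two oxygens.

What do all four do? Take the bromo member, with labels on the reacting atoms: `C[C@H:1]1[C:7](Br)=[CH:8][CH2:2][S:9]1(=O)=O>>C/[CH:1]=[C:7](\Br)[CH:8]=[CH2:2].O=[S:9]=O`. Read it from left to right. S9 is bonded to C1 and to C2, and the ring opens at both of these bonds: C1-S9 breaks and C2-S9 breaks, in the same step. Sulfur leaves with both its oxygens as `O=S=O`, and the four ring carbons remain as an open chain, the diene `[CH2:2]=[CH:8]/[C:7](Br)=[CH:1]/C`. Inside that chain the double bonds are redrawn: C1-C7 rises to a double bond, C8-C2 rises to a double bond, and C7-C8 drops to a single bond. The other members run the same way, with the same labels. Here is the trifluoromethyl member as a second example: `C[C@@H:1]1[C:7](C(F)(F)F)=[CH:8][CH2:2][S:9]1(=O)=O>>C/[CH:1]=[C:7](\C(F)(F)F)[CH:8]=[CH2:2].O=[S:9]=O`.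

Where does the variation sit? C7 is bonded to C1, one of the two carbons that give up sulfur, and it is bonded to C8. It has no bond to S9. C7 lies two bonds from C2, by way of C8. The two carbons on sulfur differ as drawn: C1 carries the methyl group and one hydrogen, and C2 carries two hydrogens. Now follow the varied group through the reaction. It stays on C7 throughout: in the ring C7 is double-bonded to C8, and in the diene it is double-bonded to C1. C2 ends up as a methylene end.

How do the members group as drawn? In the bromo, fluoro and chloro members a single halogen atom is bonded straight to C7. In the trifluoromethyl member C7 is bonded to a carbon, and that carbon carries three fluorines.

Notice what the drawing leaves open. It tells you which bonds change, and it gives you no energy. How high is the climb in each member? Which other quantity changes from member to member along with it? And what does the transition state look like?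

Before any energy, you need its meaning: unless something else is named, an energy here is an electronic energy at ωB97M-V/def2-TZVP on geometries from B3LYP-D3(BJ)/def2-SVP in the gas phase, and a barrier is counted from the reactant at its lowest located minimum.

Start with the bromo and fluoro members: the barrier in electronic energy above the reactant at its lowest located minimum at ωB97M-V/def2-TZVP//B3LYP-D3(BJ)/def2-SVP in the gas phase for the bromo member, 32.9 kcal/mol, and that for the fluoro member, 31.9 kcal/mol, are about the same. Now take the trifluoromethyl and chloro members: the barrier in electronic energy above the reactant at its lowest located minimum at ωB97M-V/def2-TZVP//B3LYP-D3(BJ)/def2-SVP in the gas phase for the trifluoromethyl member, 33.5 kcal/mol, and that for the chloro member, 32.7 kcal/mol, are about the same. Place one span over these four barriers, and the calculation finds a range of 1.6 kcal/mol between the lowest and the highest value of the barrier in electronic energy above the reactant at its lowest located minimum at ωB97M-V/def2-TZVP//B3LYP-D3(BJ)/def2-SVP in the gas phase in the series. Beside it stands a range of 2.0 kcal/mol between the lowest and the highest value of the barrier in electronic energy above the reactant at its lowest located minimum at B3LYP-D3(BJ)/def2-SVP in the gas phase in the series.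

What about the energy of the whole reaction, from the ring to the two separate products? In rising order of the reaction energy in electronic energy between the separate, relaxed molecules of the two sides at ωB97M-V/def2-TZVP//B3LYP-D3(BJ)/def2-SVP in the gas phase: the fluoro member, 13.9 kcal/mol; the chloro member, 15.4 kcal/mol, and the bromo member, 15.6 kcal/mol, about the same; the trifluoromethyl member, 19.5 kcal/mol.

Now we step inside the transition state, and one definition comes in here: charges are IAO charges and bond orders are Wiberg bond orders in the IAO basis, at B3LYP-D3(BJ)/def2-SVP.

How far have the two breaking bonds come at that point? On average the two breaking bonds stand at 52% of their change in bond order at the transition state of the fluoro member, and on average the two breaking bonds stand at 53% of their change in bond order at the transition state of the bromo member. For the two remaining members, on average the two breaking bonds stand at 53% of their change in bond order at the transition state of the chloro member, and on average the two breaking bonds stand at 56% of their change in bond order at the transition state of the trifluoromethyl member. Where does that place the saddle point on the path? The transition state is central in all four members.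

How evenly do the two bonds change? In rising order of the synchronicity at the transition state: the chloro member, 0.86, and the bromo member, 0.87, and the fluoro member, 0.87, about the same; the trifluoromethyl member, 0.99. One member gets a sentence of its own: at the transition state of the trifluoromethyl member, C2-S9 and C1-S9 are about equally far along.

Now the charges. What sits on C1, the neighbour of the varied position? In rising order of the charge on C1 at the transition state: the fluoro member, -0.22 e; the chloro member, -0.19 e, and the bromo member, -0.18 e, about the same; the trifluoromethyl member, -0.14 e. And on C2, the carbon with no group? There you find a charge of -0.30 e on C2 at the transition state of the fluoro member and a charge of -0.31 e on C2 at the transition state of the chloro member. The same carbon carries a charge of -0.31 e on C2 at the transition state of the bromo member and a charge of -0.33 e on C2 at the transition state of the trifluoromethyl member. What about the atom that leaves? S9 carries a charge of 1.52 e on S9 at the transition state of the fluoro member and a charge of 1.51 e on S9 at the transition state of the trifluoromethyl member.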